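`C/[C:1]([CH3:7])=[CH:2]/[CH:8]=[N:6]/CC#N`

A: The bond to make is H7-N6 and the bond to break is H7-C7, and the step is drawn as `C/[C:1]([CH3:7])=[CH:2]/[CH:8]=[N:6]/CC#N>>C[C:1](=[CH2:7])/[CH:2]=[CH:8]\[NH:6]CC#N`.

B: What lies between C7 and N6?

A: A chain: C7, C1, C2, C8, N6. In the reactant C1 bears two methyl groups, and C7 is one of them. In the product C7 is a methylene end and N6 carries the former H7. C7-C1 rises to a double bond, C1-C2 drops to a single bond, C2-C8 rises to a double bond and C8-N6 drops to a single bond. The step drawn here, read from left to right, is a [1,5] sigmatropic shift of hydrogen from a methyl group, cis to the imine carbon and facing the lone pair of nitrogen, to the nitrogen of a 1-azadiene, giving a dienamine.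

B: Where was the saddle point located?

A: The saddle point and the minima on both sides were optimised at B3LYP-D3(BJ)/def2-SVP in the gas phase. Every other level is a single point on those geometries.

B: Then how high is the barrier at that level, and how far does the number differ from level to level?

A: Energies are given in electronic energy at B3LYP-D3(BJ)/def2-SVP in the gas phase and a barrier is counted from the reactant at its lowest located minimum, unless something else is named. For this step the calculation finds a 26.8 kcal/mol barrier in electronic energy above the reactant at its lowest located minimum at B3LYP-D3(BJ)/def2-SVP in the gas phase.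

B: And with the dispersion term left out, at B3LYP/def2-SVP?

A: The step shows a 27.5 kcal/mol barrier in electronic energy above the reactant at its lowest located minimum at B3LYP/def2-SVP//B3LYP-D3(BJ)/def2-SVP in the gas phase.

B: And at B3LYP-D3(BJ)/def2-TZVP?

A: The computed value is a 28.3 kcal/mol barrier in electronic energy above the reactant at its lowest located minimum at B3LYP-D3(BJ)/def2-TZVP//B3LYP-D3(BJ)/def2-SVP in the gas phase.

B: Now the reaction energies. What lies between `CC(C)=C/C=N/CC#N` and `C=C(C)/C=C\NCC#N`, in the same order of levels?

A: The calculation starts with a reaction energy of 4.4 kcal/mol in electronic energy between the reactant and the product, each at its lowest located minimum at B3LYP-D3(BJ)/def2-SVP in the gas phase. Next comes a reaction energy of 4.8 kcal/mol in electronic energy between the reactant and the product, each at its lowest located minimum at B3LYP/def2-SVP//B3LYP-D3(BJ)/def2-SVP in the gas phase. The series closes with a reaction energy of 4.4 kcal/mol in electronic energy between the reactant and the product, each at its lowest located minimum at B3LYP-D3(BJ)/def2-TZVP//B3LYP-D3(BJ)/def2-SVP in the gas phase.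

B: Back to the barrier, then, and to the shifts against the level of the geometries. What does the dispersion term do?

A: At B3LYP-D3(BJ)/def2-SVP, in electronic energy, the D3(BJ) dispersion term moves the barrier, counted from the reactant at its lowest located minimum, by 0.7 kcal/mol: the two values count as about the same.

B: And the change of basis set?

A: Going from B3LYP-D3(BJ)/def2-SVP to B3LYP-D3(BJ)/def2-TZVP//B3LYP-D3(BJ)/def2-SVP, in electronic energy in the gas phase, raises the barrier, counted from the reactant at its lowest located minimum, by 1.5 kcal/mol.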